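Which bond is made and which is broken between the labelled atoms of `C/[C:2](O)=[C:3](/C)[NH:1][CH:6]=O>>[H]/[N:1]=[C:3](\C)[C:2](C)(O)[CH:6]=O`? The bonds that change in this step: a carbon-carbon bond forms, a carbon-nitrogen bond breaks, a carbon-nitrogen single bond becomes a double bond and a carbon-carbon double bond becomes a single bond; the members of its class, steps that start from one molecule, drawn from two public data sets and recomputed here, share this pattern. In the steps of one class the same bonds change and the same ones share an atom; the members have at most 10 non-hydrogen atoms.

What are you looking at on the left? You have an open-chain enol built on the double bond C2-C3. C2 carries a methyl group and a hydroxyl group. C3 carries a second methyl group and the nitrogen N1. N1 bears one hydrogen and a formyl group, and the carbon of that formyl group is C6, which has its own hydrogen and a doubly bonded oxygen.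

Now name the changes by their labels. Which bond is new? C2-C6 forms, joining the formyl carbon to the enol carbon that holds the hydroxyl group. Which bond is lost? N1-C6 breaks, which takes the formyl group off the nitrogen. Meanwhile C2-C3 drops to a single bond and N1-C3 rises to a double bond. What do the reacting atoms make at the saddle point? There, N1, C3, C2 and C6 form a ring of four atoms.

And what do you have on the right? The product is an open-chain imine. C2 now bears the formyl group beside its methyl and hydroxyl groups, and N1 bears one hydrogen and its double bond to C3.

One level throughout, B3LYP-D3(BJ)/def2-SVP, geometries and harmonic frequencies included; 298.15 K, an ideal gas at 1 atm; in this class one molecule passes through the saddle point; each barrier is taken from the minimum at the reactant end of the path. To reach a free energy of activation the electronic barrier is corrected for zero-point energy, for thermal enthalpy and, through minus the temperature times its change, for entropy. This step's barrier is 60.7 kcal/mol in electronic energy and 59.0 kcal/mol in free energy: a correction of -1.7 kcal/mol. Over 194 counted steps of the class: a median correction of -1.7 kcal/mol, -3.4 kcal/mol to -0.6 kcal/mol for four in five; this step's correction lies inside that range. A margin of 1.7 kcal/mol around the electronic barrier less 1.7 kcal/mol took in at least four in five of these steps: keep it for a further step. On this step the rule predicts 59.0 kcal/mol, the calculation finds 59.0 kcal/mol, 0.0 kcal/mol away, inside the margin.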